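`[Pd:4](<-[P:1](C(C)(C)C)(C(C)(C)C)C)([Br:5])[CH2:3][CH2:6]c1[nH]c2cc(Br)c(Br)cc2n1`

A: Next to Pd4 sit P1, Br5 and C3. C3 is a methylene carbon bonded to C6, and C6 carries H6 and a benzimidazole ring with bromine atoms on its benzene part. Here is the step: `[Pd:4](<-[P:1](C(C)(C)C)(C(C)(C)C)C)([Br:5])[CH2:3][CH2:6]c1[nH]c2cc(Br)c(Br)cc2n1>>[PdH:4]<-1(<-[CH2:3]=[CH:6]1c1nc2c(cc(Br)c(c2)Br)[nH]1)([Br:5])<-[P:1](C(C)(C)C)(C)C(C)(C)C`.
B: What kind of step do we have here?
A: The step is the loss of a beta hydrogen from a palladium alkyl to the metal.
B: What else does the metal carry while that happens?
A: The ligands of Pd4 at the start include di-tert-butylmethylphosphine and bromide.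
B: Where do the energies and the geometries come from?
A: Behind both geometries and energies stands the neural network potential OrbMol v2.
B: Which bonds does the drawing tell us to watch?
A: By the drawing, Pd4-H6 forms, and C6-H6 breaks; C6 joins Pd4 as part of the bound alkene.
B: What holds H6 and C6 at the start?
A: At the start H6 and C6 are held by Pd4 in an agostic contact that is not drawn.
B: How do the groups lie around the metal at either end?
A: At the start C3 stands across Pd4 from P1, at the end the former H6 from Br5, and no rearranged form was examined.
B: Let us walk through the points in turn. What happens around the moving hydrogen?
A: C6-H6 is 1.20 Å before the step and 1.61 Å at the saddle point. Pd4-H6 is 1.56 Å in the transition state and 1.54 Å after the step.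
B: And what do the carbons of the chain do on the metal?
A: Pd4-C6 runs from 2.28 Å before the step to 2.22 Å at the saddle. Pd4-C3 runs from 2.02 Å through 2.12 Å at the transition state to 2.33 Å. At the saddle point C3-C6 comes to 1.41 Å; it is 1.48 Å before the step and 1.36 Å after the step.
B: How do the phosphorus and the bromide respond?
A: At the saddle point Pd4-P1 reads 2.32 Å; it is 2.38 Å before the step and 2.26 Å after the step. At the transition state Pd4-Br5 measures 2.49 Å; it is 2.44 Å before the step and 2.53 Å after the step.
B: What angle does the hydrogen make between carbon and metal?
A: At the transition state the angle C6-H6-Pd4 is 88°, after the step 68°.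
B: Now the energies. Which level do they stand on?
A: OrbMol v2 was fitted to ωB97M-V/def2-TZVPD, and a small network taught at this level on like steps corrected the electronic energies.
B: And what serves as the reference?
A: Energies are gas-phase electronic energy, measured from the starting form, where nothing else is named. The step takes a climb of 2.8 kcal/mol in electronic energy to the saddle point and a barrier that comes to 2.1 kcal/mol in free energy (298 K, one atmosphere, low modes after Grimme). The barrier comes from one initial conformer.
B: Where does the step end up?
A: Counted from the start, the final form is 5.0 kcal/mol lower in electronic energy.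
B: Where do the thermal terms come from?
A: The thermal terms were taken from the uncorrected potential. In free energy at 298 K, the end minus the start is -5.3 kcal/mol.
B: How firmly can we read such barriers?
A: In one direction, forward or back, the barrier is near the error of the method.
B: Is zero-point energy included in the electronic figures?
A: The electronic energies hold no zero-point energy, and a hydrogen moves in this step.
B: How much of the catalytic cycle do these figures cover?
A: The earlier and later steps of the cycle were not computed.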